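In `C[Se@@:1]([CH2:7][C:5](c1ccncc1)=[CH2:4])=[O:8]>>C[Se:1][O:8][CH2:4][C:5](c1ccncc1)=[CH2:7]`, C4-O8 has to form and C7-Se1 has to break. As drawn, from left to right, this step is a [2,3]-sigmatropic rearrangement of an allylic sulfoxide or selenoxide (the Mislow-Evans type).

The reactant is a neutral selenoxide, and no atom in it carries a formal charge. Its selenium, Se1, holds three groups: a methyl group, the oxygen O8 through a drawn double bond, and the methylene carbon C7. Se1 is drawn with a defined configuration, which makes it a stereocentre of the reactant. C7 links selenium to the alkene carbon C5. C5 has two further partners: the terminal methylene carbon C4, joined to it by the drawn double bond, and a six-membered pyridine ring, attached through the ring carbon opposite the ring nitrogen. C4 bears two hydrogens, and O8 has selenium as its sole partner. The pyridine ring and the methyl group on selenium lie outside the reacting atoms.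

Five bonds change in this step. C4-O8 forms and C7-Se1 breaks. C5-C7 rises to a double bond, while C4-C5 and Se1-O8 each drop to a single bond. At the saddle point the reacting atoms form a ring of five atoms: Se1, C7, C5, C4 and O8. The product `[CH2:7]=[C:5]([CH2:4][O:8][Se:1]C)c1ccncc1` contains a new chain of selenium, oxygen and carbon, in which O8 bridges Se1 and C4. Se1 now bears the methyl group and O8, each by a single bond, C4 is a methylene carbon bonded to O8 and C5, and C7 is the new terminal methylene carbon.

Gas phase, electronic energies, barriers from the reactant at its lowest located minimum; the geometries come from B3LYP-D3(BJ)/def2-SVP. 10.9 kcal/mol at B3LYP/def2-SVP, 10.0 kcal/mol at B3LYP-D3(BJ)/def2-SVP: this step's barrier moves by -0.9 kcal/mol between the two. That move has a median of -0.8 kcal/mol in its class (99 steps computed alike) and runs from -1.5 kcal/mol to +0.1 kcal/mol in eight of ten: this step lies inside that span. Add the class's median to a barrier at B3LYP/def2-SVP: in eight of ten or more of these steps the sum lay within 0.9 kcal/mol of the barrier at B3LYP-D3(BJ)/def2-SVP; on a next step of the class allow for as much. For this step the sum is 10.1 kcal/mol and the barrier at B3LYP-D3(BJ)/def2-SVP 10.0 kcal/mol: 0.1 kcal/mol apart, within the allowance; with nothing added the two barriers lie 0.9 kcal/mol apart; this step is itself among the 99 steps counted.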